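The reactant `O=C1CC[N+:8](=[CH2:6])[N-:4]1` has a methylene group, C6, on the positively charged N8, and the negatively charged N4 next to it carries the carbonyl group of the ring. That ring has five members. The second reactant, `C/[N:9]=[CH:3]/CCC#N`, has a methyl group on N9 and, on C3, a chain of two methylene units that ends in a cyano group. The step as drawn is `O=C1CC[N+:8](=[CH2:6])[N-:4]1.C/[N:9]=[CH:3]/CCC#N>>C[N:9]1[CH2:6][N:8]2CCC(=O)[N:4]2[C@@H:3]1CCC#N`. As drawn, from left to right, this step is a 1,3-dipolar cycloaddition of an azomethine imine to an imine. Two bonds form, C6-N9 and N4-C3: the methylene carbon joins the nitrogen that bears the methyl group, and the anionic nitrogen joins the imine carbon. C6-N8 drops to a single bond, and N9-C3 drops to a single bond. The transition state has the exo shape. The drawing names the atoms that meet and leaves the height of the climb open. How high is the barrier at this saddle point? From where is it counted, and what happens to the number when the level of theory changes on the same geometries?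

Here the level is ωB97M-V/def2-TZVP//B3LYP-D3(BJ)/def2-SVP in the gas phase, energies are told in electronic energy and a barrier is measured from the separated molecules, save where something else is named. For this saddle point the calculation gives a barrier of 12.1 kcal/mol in electronic energy above the separated molecules at ωB97M-V/def2-TZVP//B3LYP-D3(BJ)/def2-SVP in the gas phase. The two partners also form a complex, a minimum of its own at the reactant end of the path, and that complex offers a second zero. The same saddle point then carries a barrier of 25.4 kcal/mol in electronic energy above the complex of the two partners at ωB97M-V/def2-TZVP//B3LYP-D3(BJ)/def2-SVP in the gas phase. How far apart do the two zeros lie? Counted from the complex of the two partners the barrier in electronic energy at B3LYP-D3(BJ)/def2-SVP in the gas phase is 15.7 kcal/mol higher than counted from the separated molecules. The depth of the complex is no sharp number here: in a double-zeta basis close partners borrow each other's basis functions, and that lowers both the complex and the transition state by a few kcal/mol against the separated molecules.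

The next question concerns the level of theory, with the geometries held fixed. In the computed series, on the geometries optimised at B3LYP-D3(BJ)/def2-SVP, the saddle point's and those of the minima on both sides, the barrier in electronic energy above the separated molecules in the gas phase comes to 9.1 kcal/mol at B3LYP-D3(BJ)/def2-SVP, 11.5 kcal/mol at ωB97X-D/6-311+G(d,p), 9.5 kcal/mol at ωB97X-D/def2-SVP and 12.1 kcal/mol at ωB97M-V/def2-TZVP. Each value can also be put beside the one from the level of the geometries. Set against B3LYP-D3(BJ)/def2-SVP, ωB97X-D/6-311+G(d,p)//B3LYP-D3(BJ)/def2-SVP raises the barrier, counted from the separated molecules, by 2.4 kcal/mol; both barriers are in electronic energy in the gas phase. In the second comparison, set against B3LYP-D3(BJ)/def2-SVP, ωB97X-D/def2-SVP//B3LYP-D3(BJ)/def2-SVP moves the barrier, counted from the separated molecules, by 0.4 kcal/mol: the two values count as about the same; both barriers are in electronic energy in the gas phase.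

Where does the step lead? The product `CN1CN2CCC(=O)N2[C@@H]1CCC#N` has two five-membered rings that share a nitrogen-nitrogen bond. The step shows a reaction energy of -20.5 kcal/mol in electronic energy between the minima at the two ends of the path at ωB97M-V/def2-TZVP//B3LYP-D3(BJ)/def2-SVP in the gas phase. The path has a reaction energy of -15.8 kcal/mol in electronic energy between the minima at the two ends of the path at B3LYP-D3(BJ)/def2-SVP in the gas phase.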